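Which bonds change when this ketene and this imine combine, and what sits at the reacting atoms?

On the left of `c1cc([C:2]([CH:4]=[C:6]=[O:8])=[O:1])co1.CS(=O)(=O)/[N:5]=[CH:9]/C>>CS(=O)(=O)[N:5]1[C:6](=[O:8])[CH:4]=[C:2](c2ccoc2)[O:1][C@H:9]1C`, a furan ring sits on C2, right beside O1, a methanesulfonyl group sits on N5, and a methyl group sits on C9.

The step drawn here, read from left to right, is a [4+2] cycloaddition of an alpha-oxoketene with an imine to a 2,3-dihydro-1,3-oxazin-4-one.

Take the molecules one at a time. The ketene molecule is a chain running O1, C2, C4, C6, O8. O1 is the oxygen of a ketone at C2, C4 carries one hydrogen, and C6 is the ketene carbon, doubly bonded to both C4 and O8. The imine molecule has its double bond between C9 and N5, and C9 also carries one hydrogen.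

The right side holds a single molecule, built on a new six-membered ring with the furan ring as a substituent. Two bonds are new: O1-C9 forms, and C6-N5 forms. Within the ketene part, O1-C2 drops to a single bond, C4-C6 drops to a single bond, and C2-C4 rises to a double bond. In the imine part, C9-N5 drops to a single bond.

In the product, C6 is a carbonyl carbon bonded to C4 and N5, and N5 is bonded to C6, C9 and the sulfur of the methanesulfonyl group. C9 has four different partners: O1, N5, the methyl group and its hydrogen. The product is drawn with one defined configuration at that centre.

The energies are electronic, in the gas phase; by reaction energy is meant the difference between the separate, relaxed molecules of the two sides; one set of geometries, optimised at B3LYP-D3(BJ)/def2-SVP, serves both levels.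

This step's reaction energy is -40.4 kcal/mol at B3LYP-D3(BJ)/def2-SVP and -33.9 kcal/mol at ωB97M-V/def2-TZVP; that is a shift of +6.5 kcal/mol.

Within the class, over 40 counted steps, the shift has its median at +5.5 kcal/mol; +2.3 kcal/mol to +6.3 kcal/mol holds eight of ten; this step is among those counted and lies over that span.

As to a further step of the class, the estimate of the reaction energy at ωB97M-V/def2-TZVP is the value at B3LYP-D3(BJ)/def2-SVP plus 5.5 kcal/mol, usually to within 3.2 kcal/mol (how far that span reaches from its median); the margin is on the shift between the two levels alone, not on how accurate either level is.

This step by the rule: -40.4 kcal/mol plus 5.5 kcal/mol comes to -34.9 kcal/mol, against -33.9 kcal/mol at ωB97M-V/def2-TZVP, 1.0 kcal/mol away, inside the margin; a step beyond the span's end nearer the median can still lie inside the margin, which is the span's longer side.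

How often such an estimate holds was counted on some computed cases of the class; for further cases it may hold less often.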